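Notes to self, the bonds to make and break in `C/[CH:1]=[CH:7]/[CH:5]=[CH:8]\[C:6](OC(F)(F)F)=[C:9]=O>>C[C@@H:1]1[CH:7]=[CH:5][CH:8]=[C:6](OC(F)(F)F)[C:9]1=O`: C9-C1 forms, and this carbon-carbon link is the new ring bond. Nothing is drawn as cut outright. Along the chain the drawn bond orders shift. C6-C8 rises to a double bond. C5-C7 rises to a double bond. C9-C6 drops to a single bond, C8-C5 drops to a single bond, and C7-C1 drops to a single bond. The step drawn here, read from left to right, is a six-electron ring closure of a dienylketene to a cyclohexa-2,4-dienone.

Now what sits on the reacting atoms. C1 is the chain end and carries a methyl group and one hydrogen; in the drawn product it is the stereocentre. C9 is the central ketene carbon, bonded to oxygen, and it is the ketone carbon of the product. C6 carries the trifluoromethoxy group. The drawn product has a six-membered ring.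

Open questions: how close are C9 and C1 at the saddle point, how far has the new bond come, where do the chain bonds stand by then, does charge pass between the two ends, how high is the climb, and where does the step finish?

Ground rule for the numbers below: the charges are IAO charges and the bond orders are of Wiberg's kind, in the IAO basis, at B3LYP-D3(BJ)/def2-SVP.

The saddle point carries a single imaginary frequency of 268i cm-1. The optimised structure there has a C9-C1 distance of 2.33 Å at the transition state; for comparison, the closed ring has a C9-C1 distance of 1.54 Å at the product end of the path. How far has the new bond come? The forming bond stands at a C9-C1 bond order of 0.21 at the transition state. C9-C1 has covered 18% of the way to its product bond order. The transition state is early.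

Where do the chain bonds stand? The pair bound for double bonds shows a C6-C8 bond order of 1.21 at the transition state and a C5-C7 bond order of 1.22. The three bound for single bonds show a C9-C6 bond order of 1.44, a C8-C5 bond order of 1.62 and a C7-C1 bond order of 1.63. Along the path the bonds change in one stage.

Does charge pass between the two ends of the new bond on the way to the saddle point? The calculation has C9 with a charge of 0.42 e at the reactant end of the path, then C9 with a charge of 0.38 e at the transition state. For the partner atom it has C1 with a charge of -0.12 e at the reactant end of the path, then C1 with a charge of -0.14 e at the transition state.

How high is the climb? A note on the convention: barriers are counted from the minimum at the reactant end of the path; unless something else is named they are given in electronic energy, in the gas phase, at ωB97M-V/def2-TZVP//B3LYP-D3(BJ)/def2-SVP. The calculation puts the step at a 4.4 kcal/mol barrier in electronic energy above the minimum at the reactant end of the path at ωB97M-V/def2-TZVP//B3LYP-D3(BJ)/def2-SVP in the gas phase. And where does it finish? The ring closure ends with a reaction energy in electronic energy between the minima at the two ends of the path at ωB97M-V/def2-TZVP//B3LYP-D3(BJ)/def2-SVP in the gas phase that comes to -35.9 kcal/mol.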